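Two paths leave from one pair of molecules, and as drawn they share every bond change. The reaction is `COC(=O)C[N+:9](=[CH2:6])[O-:1].C[C:3]1=[C:4](C)C(=O)OC1=O>>COC(=O)C[N:9]1[CH2:6][C@@:3]2(C)C(=O)OC(=O)[C@@:4]2(C)[O:1]1`. The dipole `COC(=O)C[N+:9](=[CH2:6])[O-:1]` carries a formal positive charge on N9 and a formal negative charge on O1. N9 is doubly bonded to the methylene carbon C6 and singly bonded to O1, and its third substituent is a methylene group that bears the methyl ester. The alkene `C[C:3]1=[C:4](C)C(=O)OC1=O` holds its double bond C3-C4 inside a ring of five atoms, closed by two carbonyl carbons and a ring oxygen, and C3 and C4 each bear one methyl group.

Two bonds form: C6-C3 and O1-C4. C3-C4 drops to a single bond, and so does C6-N9. The formal charges on N9 and O1 are gone in the drawn product. The ester side chain on N9 takes no part in these bond changes. In the drawn product a new ring of five atoms runs through N9, C6, C3, C4 and O1, and it shares C3-C4 with the ring of the alkene.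

With the bonds alike, the paths go by name. Path 2 is the exo path: the rest of the alkene's ring, the ring that holds C3 and C4, points away from N9, the dipole's middle atom. It leads to `COC(=O)C[N:9]1[CH2:6][C@@:3]2(C)C(=O)OC(=O)[C@@:4]2(C)[O:1]1`. Path 1 is the endo path: that ring points to the side of N9. It leads to `COC(=O)C[N:9]1[CH2:6][C@:3]2(C)C(=O)OC(=O)[C@:4]2(C)[O:1]1`. The two drawn products are mirror images, but the hand drawn is arbitrary: each path gives both. At the transition state of each path the reacting atoms form a ring of five atoms.

Three questions stand open. How far have the new bonds come at each transition state? How high is each barrier? What sets the two transition states apart?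

By bond order is meant the Wiberg bond order in the IAO basis, at B3LYP-D3(BJ)/def2-SVP. On the position of the saddle point, the transition state is central in both paths. The forming bonds C6-C3 and O1-C4 come next. Across the paths, the two paths are about the same in the mean share of their change in bond order that the two forming bonds have made, the share of its change in bond order that C6-C3 has made and the share of its change in bond order that O1-C4 has made, all at the transition state.

The height of each saddle point is the next question. For the energies, unless something else is named, barriers are counted from the separated molecules and given in electronic energy, in the gas phase, at ωB97M-V/def2-TZVP//B3LYP-D3(BJ)/def2-SVP. In the calculation, from path 2 to path 1 the barrier in electronic energy above the separated molecules at ωB97M-V/def2-TZVP//B3LYP-D3(BJ)/def2-SVP in the gas phase goes down by 4.2 kcal/mol, from 11.8 kcal/mol to 7.6 kcal/mol. On these barriers, path 1 is favoured over path 2, of the paths computed.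

What then sets the two transition states apart? The question now is how evenly the two new bonds have developed on each path. At the optimised saddle points, the synchronicity at the transition state of path 1, 0.87, is smaller than that at the transition state of path 2, 0.94.

Each path ends at the same racemic product, so the gap between the two reaction energies that follow can only come from the conformers computed. The calculation assigns path 2 a reaction energy on path 2 of -29.2 kcal/mol in electronic energy between the separate, relaxed molecules of the two sides at ωB97M-V/def2-TZVP//B3LYP-D3(BJ)/def2-SVP in the gas phase. Path 1 shows a reaction energy on path 1 of -30.2 kcal/mol in electronic energy between the separate, relaxed molecules of the two sides at ωB97M-V/def2-TZVP//B3LYP-D3(BJ)/def2-SVP in the gas phase.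

A second pair of barriers comes from the geometry calculations themselves. The barrier in electronic energy above the separated molecules at B3LYP-D3(BJ)/def2-SVP in the gas phase on path 1, 0.4 kcal/mol, is lower than that on path 2, 4.5 kcal/mol.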